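Notes on this step, starting from the drawings. The sulfine `N#CC[C:2](CC#N)=[S+:9][O-:8]` has two cyanomethyl groups on C2, so each arm is a methylene with a cyano group at its far end. C2 is double-bonded to S9, S9 carries the formal positive charge, and O8 on S9 carries the formal negative charge. The alkyne `c1coc([C:4]#[CH:6])n1` has an oxazole ring on C4, attached through the ring carbon that lies between the ring oxygen and the ring nitrogen. C6, the other alkyne carbon, carries one hydrogen and nothing else. The drawn result is `N#CC[C:2]1(CC#N)[S:9][O:8][C:4](c2ncco2)=[CH:6]1`.

The step drawn here, read from left to right, is a 1,3-dipolar cycloaddition of a sulfine (a thiocarbonyl oxide) to an alkyne.

Reading the labels across the arrow: C2-C6 forms and O8-C4 forms, so the hydrogen-bearing alkyne carbon goes to C2 and the ring-bearing alkyne carbon goes to O8. Those are the two new bonds. C2-S9 drops to a single bond, C6-C4 drops to a double bond, and S9-O8 is drawn single on both sides. The drawn ring has five atoms, in the sequence C2, S9, O8, C4, C6. C2 then holds the two cyanomethyl groups, S9 and C6, and the formal charges are gone from the drawing.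

Open points for me to work through. How high is the barrier? Where on the path does the transition state lie? Which of the two new bonds has come further there? And do C2-C6 and O8-C4 change together or one after the other?

Conventions, once. What follows is electronic energy at B3LYP-D3(BJ)/def2-SVP in the gas phase wherever nothing else is named, with each barrier counted from the complex of the two partners. Charges are IAO charges and bond orders are Wiberg bond orders in the IAO basis.

Walking the path from the reactant end, the place to stop is the saddle point, and the things to read there are the two distances C2-C6 and O8-C4. The transition state lies at 28% of the stretch of the path in which the bonds change. At 28% of the stretch of the path in which the bonds change the electronic energy at B3LYP-D3(BJ)/def2-SVP in the gas phase is 20.5 kcal/mol above the complex of the two partners, with C2-C6 at 2.07 Å (bond order 0.42), O8-C4 at 2.55 Å (0.17). The climb to this saddle point comes out as a 20.5 kcal/mol barrier in electronic energy above the complex of the two partners at B3LYP-D3(BJ)/def2-SVP in the gas phase. Beside it stands a 28.9 kcal/mol barrier in electronic energy above the complex of the two partners at ωB97M-V/def2-TZVP//B3LYP-D3(BJ)/def2-SVP in the gas phase.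

Which bond has come further at this saddle point? At the transition state, C2-C6 is further along than O8-C4. And how does its place on the path read? Judged by how far the bond changes have come, the transition state is early.

Next, go on past the top and look at the same pair of bonds again, this time on the far side of the saddle point, where the ring atoms are closing on each other. At 74% of the stretch of the path in which the bonds change the electronic energy at B3LYP-D3(BJ)/def2-SVP in the gas phase is 6.7 kcal/mol below the complex of the two partners, with C2-C6 at 1.57 Å (bond order 0.94), O8-C4 at 1.90 Å (0.65). The point at 74% of that stretch is not the path's end: its energy stands 48.9 kcal/mol above the minimum at the product end of the path. The calculation gives a -55.6 kcal/mol reaction energy in electronic energy between the minima at the two ends of the path at B3LYP-D3(BJ)/def2-SVP in the gas phase.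

So what about the order of the two new bonds? Along the path the bonds change in one stage. Along the path O8-C4 lags behind C2-C6. In numbers, C2-C6 is half changed at 32% of the stretch of the path in which the bonds change, and O8-C4 is half changed at 67% of that stretch. A basis as small as def2-SVP describes oxidised sulfur poorly. On the same geometries the more reliable ωB97M-V/def2-TZVP gives this step a reaction energy of -48.2 kcal/mol.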